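Two bonds have to break and one has to form. In `CCC[C@H:3]([CH3:8])[O:2][C:4](C)=[O:5]` the C3-O2 bond breaks, which frees the acetate oxygen from the carbon chain. The H8-C8 bond of the neighbouring methyl group breaks as well. The H8-O5 bond forms, so the hydrogen ends on the carbonyl oxygen of the ester group.

What happens to the bonds in between? C8-C3 rises to a double bond, and that gives the alkene `C=CCCC`. O2-C4 rises to a double bond and C4-O5 drops to a single bond, so the two oxygens of the ester group exchange their roles. The second product is `CC(=O)O`.

How are the reacting atoms arranged at the saddle point? C3, O2, C4, O5, H8 and C8 are linked one to the next, and at the saddle point they form a ring of six atoms. No second molecule takes part.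

How high is the barrier, and how does the number depend on the level at which the energy is evaluated? A convention is needed before any energy is named: what follows is electronic energy at B3LYP-D3(BJ)/def2-SVP in the gas phase wherever nothing else is named, with each barrier counted from the reactant at its lowest located minimum. The saddle point and the minima on both sides were optimised at B3LYP-D3(BJ)/def2-SVP, and every other level is a single point on those structures.

At the level of the geometries, the calculation finds a barrier of 46.4 kcal/mol in electronic energy above the reactant at its lowest located minimum at B3LYP-D3(BJ)/def2-SVP in the gas phase.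

What do the remaining levels give for the same step? As computed, keeping the structures of the saddle point and of the minima on both sides as B3LYP-D3(BJ)/def2-SVP gave them, the barrier in electronic energy above the reactant at its lowest located minimum in the gas phase is 46.4 kcal/mol at B3LYP-D3(BJ)/def2-SVP, 45.7 kcal/mol at B3LYP/def2-SVP, 52.1 kcal/mol at M06-2X/6-311+G(d,p), 52.1 kcal/mol at M06-2X/def2-TZVP, 46.9 kcal/mol at PBE0-D3(BJ)/def2-TZVP and 49.4 kcal/mol at ωB97X-D/6-311+G(d,p).

What is the part of the dispersion term in this barrier? Here, at B3LYP-D3(BJ)/def2-SVP, in electronic energy, the D3(BJ) dispersion term moves the barrier, counted from the reactant at its lowest located minimum, by 0.7 kcal/mol, which counts as about the same.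

Now the reaction energies. How do alkene and acid, taken apart, stand against the ester? The geometries' own level yields a reaction energy in electronic energy between the separate, relaxed molecules of the two sides at B3LYP-D3(BJ)/def2-SVP in the gas phase that comes to 23.7 kcal/mol. With the dispersion term left out there is a reaction energy in electronic energy between the separate, relaxed molecules of the two sides at B3LYP/def2-SVP//B3LYP-D3(BJ)/def2-SVP in the gas phase that comes to 18.9 kcal/mol. The two levels that come next have a reaction energy in electronic energy between the separate, relaxed molecules of the two sides at M06-2X/6-311+G(d,p)//B3LYP-D3(BJ)/def2-SVP in the gas phase that comes to 20.9 kcal/mol and a reaction energy in electronic energy between the separate, relaxed molecules of the two sides at M06-2X/def2-TZVP//B3LYP-D3(BJ)/def2-SVP in the gas phase that comes to 20.6 kcal/mol. Then comes a reaction energy in electronic energy between the separate, relaxed molecules of the two sides at PBE0-D3(BJ)/def2-TZVP//B3LYP-D3(BJ)/def2-SVP in the gas phase that comes to 22.0 kcal/mol. The remaining level has a reaction energy in electronic energy between the separate, relaxed molecules of the two sides at ωB97X-D/6-311+G(d,p)//B3LYP-D3(BJ)/def2-SVP in the gas phase that comes to 20.5 kcal/mol.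

What are the shifts of the barrier against the level of the geometries, level by level? Going from B3LYP-D3(BJ)/def2-SVP to M06-2X/6-311+G(d,p)//B3LYP-D3(BJ)/def2-SVP, in electronic energy in the gas phase, raises the barrier, counted from the reactant at its lowest located minimum, by 5.7 kcal/mol. Going from B3LYP-D3(BJ)/def2-SVP to M06-2X/def2-TZVP//B3LYP-D3(BJ)/def2-SVP, in electronic energy in the gas phase, raises the barrier, counted from the reactant at its lowest located minimum, by 5.7 kcal/mol. Going from B3LYP-D3(BJ)/def2-SVP to PBE0-D3(BJ)/def2-TZVP//B3LYP-D3(BJ)/def2-SVP, in electronic energy in the gas phase, moves the barrier, counted from the reactant at its lowest located minimum, by 0.6 kcal/mol, which counts as about the same. Going from B3LYP-D3(BJ)/def2-SVP to ωB97X-D/6-311+G(d,p)//B3LYP-D3(BJ)/def2-SVP, in electronic energy in the gas phase, raises the barrier, counted from the reactant at its lowest located minimum, by 3.1 kcal/mol.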